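Look at the step as drawn: `c12c(n[c:4]([Cl:8])n2COC(CO)CO)cc(Cl)c(Cl)c1.C1C[NH:5]CC1>>O(Cn1c2cc(Cl)c(cc2n[c:4]1[NH+:5]1CCCC1)Cl)C(CO)CO.[Cl-:8]`. What sits on C4? Cl8 sits there, and on either side of C4 stands a ring nitrogen. One of those nitrogens carries a side chain with an ether oxygen and two hydroxyl groups. The fused six-membered ring bears two chlorines of its own. And the other partner? The pyrrolidine is a five-membered ring. Its nitrogen, N5, carries one hydrogen. Which bonds change? C4-N5 forms and C4-Cl8 breaks. In the product N5 keeps its hydrogen and bears a positive charge, and Cl8 stands alone as chloride.

The drawing shows an attack of a neutral amine on a chlorine-bearing heteroaryl carbon.

What do you want to know? How high is the barrier of this step? And is that one number, or several? Fix the terms: barriers start from the isolated molecules, in gas-phase electronic energy, unless said otherwise. OrbMol v2 (a neural network potential) provided both geometries and energies.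

How high, then? The saddle point of this step has a barrier of 5.9 kcal/mol above the isolated molecules, in electronic energy. A single starting conformer lies behind the barrier.

What happens when you change the kind of energy? Go to free energy and you meet the treatment of low modes after Grimme, which gives each vibration an entropy between that of a harmonic oscillator and that of a free rotor, nearer the rotor the softer the vibration, while zero-point energy and enthalpy stay harmonic. In free energy (1 atm, 298 K, low modes after Grimme), the barrier from the isolated molecules stands 15.7 kcal/mol above its value in electronic energy. The figure you quote then is a barrier of 21.6 kcal/mol above the separated molecules, in free energy.

Now ask: where does the count begin? The same saddle point also carries a barrier of 14.0 kcal/mol above the complex of the two partners, in electronic energy. Counting from the partners' complex instead of the isolated molecules adds 8.1 kcal/mol to the electronic barrier. In free energy, you find a barrier of 15.9 kcal/mol above the two partners' complex, in free energy.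

Where does the step lead? It has a reaction energy that comes to -18.1 kcal/mol between the path's two minima, the products staying together as an ion pair (a count that starts at the reactant complex), in electronic energy. The potential approximates ωB97M-V/def2-TZVPD. A correction fitted to DFT on related steps lowered the energy of the saddle point by three tenths of a kcal/mol.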